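Student: A dimethylsilyl group on this ring can shift to either neighbouring carbon: how high is the barrier for each shift?

Tutor: Let us begin with the drawing, `CC(=O)O[C:2]1=[CH:3][CH:1]=[CH:9][C@H:7]1[SiH:5](C)C`, and read it atom by atom. The ring has five carbons. C7 carries the dimethylsilyl group and one hydrogen. Its two ring neighbours are C2 and C9. C2 carries the acetoxy group through an oxygen and has no hydrogen, while C9 carries a hydrogen. The ring double bonds are C2-C3 and C1-C9, and a single bond, C3-C1, links them. So the silicon on C7 has two ring neighbours to move to, and that is the fork.

On path 2, Si5-C7 breaks and Si5-C2 forms. C7-C9 rises to a double bond, C3-C1 rises to a double bond, C2-C3 drops to a single bond and C1-C9 drops to a single bond. The whole step is `CC(=O)O[C:2]1=[CH:3][CH:1]=[CH:9][C@H:7]1[SiH:5](C)C>>CC(=O)O[C@:2]1([SiH:5](C)C)[CH:3]=[CH:1][CH:9]=[CH:7]1`, and it ends at `CC(=O)O[C:2]1([SiH:5](C)C)[CH:3]=[CH:1][CH:9]=[CH:7]1`, with C2 bearing both the silicon and the ester oxygen.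

On path 1, Si5-C7 breaks and Si5-C9 forms. C7-C2 rises to a double bond, C1-C3 rises to a double bond, C9-C1 drops to a single bond and C3-C2 drops to a single bond. That step is `CC(=O)O[C:2]1=[CH:3][CH:1]=[CH:9][C@H:7]1[SiH:5](C)C>>CC(=O)O[C:2]1=[CH:7][C@H:9]([SiH:5](C)C)[CH:1]=[CH:3]1`, and it ends at `CC(=O)O[C:2]1=[CH:7][C@H:9]([SiH:5](C)C)[CH:1]=[CH:3]1`, with C9 bearing the silicon and a hydrogen, and C2 keeping the ester oxygen.

What should you expect from the structures alone? The forecaster reasoned that path 2 would have to build its new bond on a carbon already carrying the ester oxygen. The forecaster thought that the silicon and its two methyl groups would get in the way of the acetoxy group at the transition state. The forecaster argued that path 2 would destroy the conjugation of the oxygen lone pair with the ring double bond, and that path 1 would keep it. The forecaster expected that path 1 would have the lower barrier.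

For the energies, unless something else is named, an energy here is an electronic energy at ωB97M-V/def2-TZVP on geometries from B3LYP-D3(BJ)/def2-SVP in the gas phase, and a barrier is counted from the reactant at its lowest located minimum. The blind forecast that path 1 would have the lower barrier does not hold: the barrier in electronic energy above the reactant at its lowest located minimum at ωB97M-V/def2-TZVP//B3LYP-D3(BJ)/def2-SVP in the gas phase on path 2, 14.8 kcal/mol, and that on path 1, 14.4 kcal/mol, are about the same.

Now let us look inside the transition states. Charges are IAO charges and bond orders are Wiberg bond orders in the IAO basis, at B3LYP-D3(BJ)/def2-SVP. The transition state is central in both paths.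

Take path 2, with the silicon bound for C2. On this path Si5-C2 has made 51% of its change in bond order at the transition state of path 2, and Si5-C7 has made 58% of its change in bond order. Its atoms carry 0.98 e on Si5, -0.25 e on C7 and 0.07 e on C2.

Now take path 1, with the silicon bound for C9. Here Si5-C9 has made 47% of its change in bond order at the transition state of path 1, and Si5-C7 has made 50% of its change in bond order. Its atoms carry 1.00 e on Si5, -0.27 e on C7 and -0.24 e on C9.

Back to the two barriers, set side by side: the barrier in electronic energy above the reactant at its lowest located minimum at ωB97M-V/def2-TZVP//B3LYP-D3(BJ)/def2-SVP in the gas phase of path 1 and that of path 2 lie 0.4 kcal/mol apart, which counts as about the same. Path 1 and path 2 lie too close to name a winner.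

You can also set the two transition states next to each other. Both paths break Si5-C7. The share of its change in bond order that Si5-C7 has made at the transition state of path 1, 50%, is smaller than that at the transition state of path 2, 58%. Si5-C7 and Si5-C9 are about equally far along at the transition state of path 1.

Next, compare the two products as drawn. The ring of path 2 has its double bonds at C7-C9 and C3-C1, and the ring of path 1 has them at C7-C2 and C1-C3. For these two products, the reaction energy in electronic energy between the separate, relaxed molecules of the two sides at ωB97M-V/def2-TZVP//B3LYP-D3(BJ)/def2-SVP in the gas phase on path 2, 7.1 kcal/mol, is higher than that on path 1, 0.0 kcal/mol.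

The method behind the geometries supplies a second pair of barriers: the barrier in electronic energy above the reactant at its lowest located minimum at B3LYP-D3(BJ)/def2-SVP in the gas phase on path 2, 16.3 kcal/mol, and that on path 1, 15.4 kcal/mol, are about the same.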